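`C/[N:8]=[N+:7](\C)[N-:5]C(=O)C(F)(F)F.COC[C:9]#[CH:1]>>COC[C:9]1=[CH:1][N:5](C(=O)C(F)(F)F)[N:7](C)[N:8]1C`

`COC(=O)[N-:5]/[N+:7](C)=[N:8]/C.COC[C:9]#[CH:1]>>COC[C:9]1=[CH:1][N:5](C(=O)OC)[N:7](C)[N:8]1C`

Read from left to right, both reactions drawn here are of one class: each is a 1,3-dipolar cycloaddition of an azimine to an alkyne.

The single change between the two structures is the group on N5: a trifluoroacetyl group in the trifluoroacetyl member and a methoxycarbonyl group in the methoxycarbonyl member. Each is joined to N5 through a carbonyl carbon, which bears a trifluoromethyl group in the first case and a methoxy group in the second. The azimine is a chain of three nitrogen atoms. N8 carries a methyl group and is doubly bonded to N7; N7 carries a second methyl group and a positive formal charge; N5 carries the negative formal charge. The alkyne is the same molecule in both members, a terminal alkyne in which C1 bears a hydrogen and C9 bears a methoxymethyl group. Two bonds form, N8-C9 and N5-C1, and none breaks as drawn. N5 is thus a reacting atom, and the changed group stands directly on an atom that gains a bond. N8-N7 drops to a single bond, and C9-C1 drops to a double bond. N5, N7, N8, C9 and C1 make up the ring of each product, a neutral five-membered ring of three nitrogens and two carbons. The two products carry the same substituents on N7, N8, C9 and C1, and they keep the trifluoroacetyl or methoxycarbonyl group on N5.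

Each structure is the one optimised in the gas phase, with the solvent model added by a single-point calculation; gaps of 1.0 kcal/mol or less are left uncalled; all barriers here are electronic energies from one level, B3LYP-D3(BJ)/def2-SVP; a barrier means, for both members, the height above the separated molecules.

The trifluoroacetyl member's barrier stands at 4.3 kcal/mol and the methoxycarbonyl member's at 5.7 kcal/mol in the gas phase, a gap of 1.4 kcal/mol with the trifluoroacetyl member as the lower.

In a conductor-like polarizable continuum model of toluene the barrier is 8.0 kcal/mol for the trifluoroacetyl member and 8.3 kcal/mol for the methoxycarbonyl member; at 0.3 kcal/mol apart the two are too close to call.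

The change from the gas phase to the conductor-like model of toluene moves the trifluoroacetyl member's barrier by +3.7 kcal/mol and the methoxycarbonyl member's by +2.6 kcal/mol; with its sign, as the methoxycarbonyl member's barrier less the trifluoroacetyl member's, the gap reads +1.4 kcal/mol and then +0.3 kcal/mol: a move of 1.1 kcal/mol.

For the 532 pairs counted in this class, which 359 reactions make up, the same change of medium moves a barrier by 2.0 kcal/mol in the median and a pair's gap by 0.6 kcal/mol, sizes without sign; eight of ten gaps move by 1.2 kcal/mol or less; where the gap is called in the gas phase, in 355 pairs, the order holds in the conductor-like model of toluene in 325, turns in 2 and is too close to call in 28; the count takes in this pair too.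

Turning to a further pair of the class, carry the gap over from the gas phase to the conductor-like model of toluene unchanged and allow 1.2 kcal/mol, which covers eight cases of ten; a barrier by itself moves by 2.0 kcal/mol in the median, at least twice as far as a gap (0.6 kcal/mol); what is counted is what the change of medium does to a pair's gap, not the error of the continuum model.

The gap of this pair moves by 1.1 kcal/mol, which lies within the 1.2 kcal/mol that covers eight cases of ten; the order of the two is called in the gas phase and too close to call in the conductor-like model of toluene.

How often such an estimate holds was counted on some computed cases of the class; for further cases it may hold less often.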